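`[CH3:3][OH:8].COC[C:9](CC(C)C)=[O:5]>>[CH2:3]=[O:8].COC[C@H:9](CC(C)C)[OH:5]`

`[CH3:3][OH:8].COC[C:9](c1cccc(C(F)(F)F)c1)=[O:5]>>[CH2:3]=[O:8].COC[C@@H:9](c1cccc(C(F)(F)F)c1)[OH:5]`

Each of the two reactions drawn here, read from left to right, is an uncatalysed transfer of two hydrogens from an alcohol to a carbonyl group.

The single change between the two structures lies on the carbonyl carbon C9: the isobutyl member carries an isobutyl group there, bonded through its methylene carbon, and the 3-(trifluoromethyl)phenyl member carries a benzene ring, bonded through one ring carbon, with a trifluoromethyl group meta to that carbon. C9 is itself a reacting atom, and the varied group stands directly on it. Everything else in the drawings is common to both members. The alcohol is methanol, whose carbon C3 bears H3 and whose oxygen O8 bears H8. The carbonyl partner is a ketone in which C9 is double-bonded to O5 and carries a methoxymethyl group beside the varied group. Two bonds form and two break in each reaction. H3 passes from carbon to carbon: H3-C3 breaks and H3-C9 forms. H8 passes from oxygen to oxygen: O8-H8 breaks and H8-O5 forms. C3-O8 rises to a double bond, and C9-O5 drops to a single bond. The products are formaldehyde, made up of C3 and O8 with two further hydrogens on carbon, and a secondary alcohol. In that alcohol C9 bears the former H3, the hydroxyl group of O5 and the former H8, the methoxymethyl group and the varied group, and it is drawn as a stereocentre.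

For either member a barrier is the height above the separated molecules; two barriers that lie 1.0 kcal/mol or less apart count as too close to call; the kind of energy and the medium stay the same throughout: electronic energy, in the gas phase; each structure is the one optimised at B3LYP-D3(BJ)/def2-SVP, whatever the level of its energy.

At B3LYP/def2-SVP the barrier is 27.5 kcal/mol for the isobutyl member and 26.1 kcal/mol for the 3-(trifluoromethyl)phenyl member: the two lie 1.4 kcal/mol apart, and the 3-(trifluoromethyl)phenyl member has the lower barrier.

For the isobutyl member the barrier at B3LYP-D3(BJ)/def2-SVP is 22.3 kcal/mol, for the 3-(trifluoromethyl)phenyl member it is 22.0 kcal/mol: 0.3 kcal/mol apart, and so too close to call.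

The barriers move by -5.2 kcal/mol for the isobutyl member and by -4.1 kcal/mol for the 3-(trifluoromethyl)phenyl member between B3LYP/def2-SVP and B3LYP-D3(BJ)/def2-SVP; the 3-(trifluoromethyl)phenyl member's barrier less the isobutyl member's makes a gap of -1.4 kcal/mol before the change and of -0.3 kcal/mol after, a move of 1.1 kcal/mol.

Across 250 counted pairs of 226 reactions in this class, barriers move by 5.2 kcal/mol in the median, gaps by 0.6 kcal/mol, each taken without its sign; in eight of ten pairs the gap moves by 1.2 kcal/mol at most; of the 144 pairs whose gap is called at B3LYP/def2-SVP, the order at B3LYP-D3(BJ)/def2-SVP is the same in 111, the reverse in none and too close to call in 33; the count takes in this pair too.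

If a further pair of this class is in question, the gap at B3LYP-D3(BJ)/def2-SVP is usually found within 1.2 kcal/mol of the gap at B3LYP/def2-SVP; the barriers themselves move at least twice as far: 5.2 kcal/mol in the median against 0.6 kcal/mol; these numbers leave aside how near either level comes to the truth.

For this pair the gap's move is 1.1 kcal/mol: within the 1.2 kcal/mol that covers eight cases of ten; and the order that is called at B3LYP/def2-SVP cannot be called at B3LYP-D3(BJ)/def2-SVP.

How often such an estimate holds was counted on some computed cases of the class; for further cases it may hold less often.

With the geometries unchanged, a better level, ωB97M-V/def2-TZVP, gives barriers of 31.3 kcal/mol for the isobutyl member and 30.7 kcal/mol for the 3-(trifluoromethyl)phenyl member.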